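What does the rearrangement `c1cncc([C:6]([CH2:2][O:9][CH:4]=[CH2:3])=[CH2:7])c1>>c1cncc([C:6](=[CH2:2])[CH2:7][CH2:3][CH:4]=[O:9])c1` do to its bonds, and how high is its barrier?

C3-C7 has to be made and O9-C2 has to be broken: those are the two bonds that form or break, one between two carbons and one between oxygen and carbon. The atoms of both can be found in the reactant `[CH2:3]=[CH:4][O:9][CH2:2][C:6](=[CH2:7])c1cccnc1`. There C2 is a methylene group joined to O9 on one side and to C6 on the other. C6 carries the ring with the nitrogen atom and a double bond to the methylene end C7. O9 is also joined to C4, and C4 carries a double bond to the methylene end C3. The chain from C3 through C4, O9, C2 and C6 to C7 runs over six atoms, with a double bond at each end and O9-C2 in the middle. The new bond joins the two outer atoms of this chain, C3 and C7, and the bond in the middle is lost.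

Counting valences settles the other four bonds of the chain. C4-O9 rises to a double bond, and C4 becomes an aldehyde carbon. C2-C6 rises to a double bond. C3-C4 drops to a single bond, and C6-C7 drops to a single bond. In the product `[CH2:2]=[C:6]([CH2:7][CH2:3][CH:4]=[O:9])c1cccnc1`, C6 still bears the ring with the nitrogen atom, now with the methylene end C2 as its double-bonded partner. From C6 the chain runs through C7 and C3 to the aldehyde carbon C4, which holds O9.

All six changes belong to the same step. At its saddle point the reacting atoms C3, C4, O9, C2, C6 and C7 form a ring of six atoms, in the shape of a boat. What remains is the height of the barrier to that saddle point.

No structure was relaxed in a solvent: each number there rests on single points at the gas-phase geometries and is set against the gas phase; energies are electronic, at B3LYP-D3(BJ)/def2-SVP, the barrier counted from the minimum at the reactant end of the path; 0.5 kcal/mol or less counts as about the same. The calculation finds a barrier of 29.4 kcal/mol in the gas phase. In the conductor-like model acetonitrile lowers the barrier by 0.7 kcal/mol and toluene lowers it by 0.4 kcal/mol: the second counts as about the same as in the gas phase. In SMD acetonitrile lowers the barrier by 0.8 kcal/mol and toluene lowers it by 0.8 kcal/mol. The conductor-like model and SMD lie within 0.5 kcal/mol of each other in the barrier, for each solvent. Charges are IAO charges. The labelled atoms are, as drawn, C2, C3, C4, C6, C7 and O9: at them C3-C7 forms, O9-C2 breaks, C4-O9 and C2-C6 rise to double bonds, and C3-C4 and C6-C7 drop to single bonds. The labelled atoms bear 0.13 e more charge, whatever its sign, at the transition state than at the reactant end of the path. Of every 100 steps computed alike whose labelled atoms bear over 0.10 e more charge, signs aside, at the transition state, acetonitrile in the conductor-like model lowers the barrier in 64, leaves it about the same in 20 and raises it in 16: this step is one of the 64 with the lower barrier; in SMD acetonitrile lowers this step's barrier.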